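I start with the ring of atoms in which the bonds change, and I take it from the drawn reaction: `CC/[CH:1]=[N+:6](/C)[O-:7].FC(F)(F)[CH:4]=[CH2:3]>>CC[C@@H:1]1[N:6](C)[O:7][C@@H:4](C(F)(F)F)[CH2:3]1`. At the saddle point the reacting atoms form a ring of five atoms: C1, N6, O7, C4 and C3. The transition state is endo, with the trifluoromethyl group as the reference group. The step drawn here, read from left to right, is a 1,3-dipolar cycloaddition of a nitrone to an alkene.

C1 carries the ethyl group. C4 carries the trifluoromethyl group, and C3 is the methylene end. Two bonds form. C1-C3 is one new bond. O7-C4 is the other new bond. C1-N6 drops to a single bond. C3-C4 drops to a single bond. That settles the bonds, and I move on to the energy.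

The saddle point and the minima on both sides were optimised at B3LYP-D3(BJ)/def2-SVP. I keep those geometries throughout. Every other level here is a single point on them. My questions are plain. What does each other level do to the barrier? What does the dispersion term do? How high is the barrier at each level? And what is the reaction energy at each? The setting, unless another is named: electronic energy, B3LYP-D3(BJ)/def2-SVP, the gas phase, with a barrier measured from the separated molecules.

I take the shifts before the barriers. I begin with B3LYP/6-31G(d): in electronic energy in the gas phase, the change from B3LYP-D3(BJ)/def2-SVP to B3LYP/6-31G(d)//B3LYP-D3(BJ)/def2-SVP raises the barrier, counted from the separated molecules, by 7.4 kcal/mol. Next I take the dispersion term as a term of its own: at B3LYP-D3(BJ)/def2-SVP, in electronic energy, the D3(BJ) dispersion term lowers the barrier, counted from the separated molecules, by 7.9 kcal/mol. Now I turn to M06-2X/6-311+G(d,p): in electronic energy in the gas phase, the change from B3LYP-D3(BJ)/def2-SVP to M06-2X/6-311+G(d,p)//B3LYP-D3(BJ)/def2-SVP raises the barrier, counted from the separated molecules, by 4.8 kcal/mol. I finish the shifts with M06-2X/def2-TZVP: in electronic energy in the gas phase, the change from B3LYP-D3(BJ)/def2-SVP to M06-2X/def2-TZVP//B3LYP-D3(BJ)/def2-SVP raises the barrier, counted from the separated molecules, by 7.3 kcal/mol.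

Now I write down the barriers themselves, level by level. With the saddle point and the minima on both sides kept as optimised at B3LYP-D3(BJ)/def2-SVP, the barrier in electronic energy above the separated molecules in the gas phase comes to 5.7 kcal/mol at B3LYP-D3(BJ)/def2-SVP, 13.1 kcal/mol at B3LYP/6-31G(d), 13.6 kcal/mol at B3LYP/def2-SVP, 10.5 kcal/mol at M06-2X/6-311+G(d,p) and 13.0 kcal/mol at M06-2X/def2-TZVP.

The reaction energies come next, in the same order of levels. The step comes out with a -31.9 kcal/mol reaction energy in electronic energy between the separate, relaxed molecules of the two sides at B3LYP-D3(BJ)/def2-SVP in the gas phase. Next I note a -26.6 kcal/mol reaction energy in electronic energy between the separate, relaxed molecules of the two sides at B3LYP/6-31G(d)//B3LYP-D3(BJ)/def2-SVP in the gas phase. Then the calculation has a -24.9 kcal/mol reaction energy in electronic energy between the separate, relaxed molecules of the two sides at B3LYP/def2-SVP//B3LYP-D3(BJ)/def2-SVP in the gas phase. I move on and find a -35.2 kcal/mol reaction energy in electronic energy between the separate, relaxed molecules of the two sides at M06-2X/6-311+G(d,p)//B3LYP-D3(BJ)/def2-SVP in the gas phase. My list closes with a -33.1 kcal/mol reaction energy in electronic energy between the separate, relaxed molecules of the two sides at M06-2X/def2-TZVP//B3LYP-D3(BJ)/def2-SVP in the gas phase.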